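`C=C[N:3]=[N+:9]=[N-:7].Brc1ccc([C:1]#[CH:5])cc1`

Every member of this series starts from one azide, `C=C[N:3]=[N+:9]=[N-:7]`, in which N3 carries a vinyl group, N7 is the terminal nitrogen of the chain and N9 lies between them. The partner is in each case a terminal alkyne: C5 carries a hydrogen, and C1 carries the group that varies. With the 4-bromophenyl group on C1, the reaction as drawn is `C=C[N:3]=[N+:9]=[N-:7].Brc1ccc([C:1]#[CH:5])cc1>>C=C[n:3]1[n:9][n:7][c:1](-c2ccc(Br)cc2)[cH:5]1`. Two bonds form, N3-C5 and N7-C1, and they close the five-membered triazole ring of `C=C[n:3]1[cH:5][c:1](-c2ccc(Br)cc2)[n:7][n:9]1`. N9 takes part in neither new bond and stays in the ring between N3 and N7. The vinyl group stays on N3, and the varied group stays on C1, which in the product is bonded to N7 and to C5.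

The four alkynes differ at C1 alone. In `[CH:5]#[C:1]c1ccc(Br)cc1`, C1 bears a phenyl ring with bromine at the para position, on the ring carbon opposite the point of attachment. In `[CH:5]#[C:1]c1ccccc1F`, the phenyl ring bears fluorine at the ortho position, and that ring carbon lies two bonds from C1. In `[CH:5]#[C:1]c1ncco1`, C1 is joined to a five-membered ring through the carbon that lies between the ring nitrogen and the ring oxygen. In `[CH:5]#[C:1]C(F)F`, C1 is joined to a saturated carbon that holds two fluorines and a hydrogen. As drawn, the members fall into three kinds: two halogen-bearing phenyl rings, one ring with two different heteroatoms, and one open-chain group. In all four, the varied group stands directly on an atom that must bond to N7, while the atom that must bond to N3 carries a hydrogen throughout. The drawings fix which atoms have to meet, and they say nothing yet about the energy of the meeting.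

An ordering of the barriers needs an argument about what each group does to the alkyne. The forecaster reasoned that the azide would act mostly as the electron-rich partner and the alkyne as the electron-poor one. It argued that groups pulling electron density out of the triple bond should lower the barrier and that conjugation with it should help further. The forecaster assumed that groups that were merely electron-rich or that stood in the way of the approach would raise the barrier. The forecaster judged that the oxazol-2-yl group would be strongly electron-poor and conjugated with the alkyne and that it would give the lowest barrier. The forecaster expected that the difluoromethyl group would withdraw strongly through its bonds and that its barrier would come next, somewhat above, for want of conjugation. The 4-bromophenyl group should leave the alkyne close to a plain aryl alkyne, with only a mild halogen at the remote para position, and its barrier should be higher again. The 2-fluorophenyl group should be similar electronically. The forecaster reasoned that its ortho fluorine would twist the ring slightly out of conjugation and stand in the way of N7 near C1. The forecaster expected that this member would have the highest barrier of the four.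

The energies can now speak to that ordering. Unless something else is named, barriers are counted from the separated molecules and given in electronic energy, in the gas phase, at ωB97M-V/def2-TZVP//B3LYP-D3(BJ)/def2-SVP. The blind forecast that the barriers would rise in the order the oxazol-2-yl member, the difluoromethyl member, the 4-bromophenyl member and the 2-fluorophenyl member does not hold: in rising order of the barrier in electronic energy above the separated molecules at ωB97M-V/def2-TZVP//B3LYP-D3(BJ)/def2-SVP in the gas phase: the difluoromethyl member, 18.5 kcal/mol; the oxazol-2-yl member, 20.0 kcal/mol; the 4-bromophenyl member, 21.4 kcal/mol, and the 2-fluorophenyl member, 21.5 kcal/mol, about the same. For the spread of the series, the calculation gives a range of 3.0 kcal/mol between the lowest and the highest value of the barrier in electronic energy above the separated molecules at ωB97M-V/def2-TZVP//B3LYP-D3(BJ)/def2-SVP in the gas phase in the series.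

Which other quantity changes from member to member along with the barrier? The bond orders are of Wiberg's kind, in the IAO basis and the charges are IAO charges, at B3LYP-D3(BJ)/def2-SVP. The geometry of the saddle point is the natural place to begin. The transition state is early in all four members. Take the bond that C5 forms. In rising order of the length of N3-C5 at the transition state: the 2-fluorophenyl member, 2.12 Å; the oxazol-2-yl member, 2.16 Å, and the 4-bromophenyl member, 2.17 Å, and the difluoromethyl member, 2.19 Å, about the same. For the bond at the substituted carbon, in rising order of the length of N7-C1 at the transition state: the difluoromethyl member, 2.18 Å; the 4-bromophenyl member, 2.23 Å, and the 2-fluorophenyl member, 2.25 Å, and the oxazol-2-yl member, 2.25 Å, about the same. Within one member, the two new bonds can also be set side by side. At the transition state of the 2-fluorophenyl member, N3-C5 and N7-C1 are about equally far along, and at the transition state of the difluoromethyl member, N3-C5 and N7-C1 are about equally far along.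

Charges offer a further comparison, and the two bonding nitrogens are one place to look. The saddle point of the oxazol-2-yl member shows N3 with a charge of -0.16 e at the transition state of the oxazol-2-yl member and N7 with a charge of -0.12 e. The difluoromethyl member shows N3 with a charge of -0.16 e at the transition state of the difluoromethyl member and N7 with a charge of -0.14 e. On the alkyne side, the substituted carbon is the atom to read. In rising order of the charge on C1 at the transition state: the difluoromethyl member, -0.09 e, and the oxazol-2-yl member, -0.08 e, about the same; the 4-bromophenyl member, -0.05 e, and the 2-fluorophenyl member, -0.04 e, about the same. Does this charge go along with the barrier?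

Among the four members, in every pair that differs in both, the lower barrier in electronic energy above the separated molecules at ωB97M-V/def2-TZVP//B3LYP-D3(BJ)/def2-SVP in the gas phase goes with the more negative charge on C1 at the transition state; in one further pair the barrier differs though that charge does not.

Now the charge on C5. In rising order of the charge on C5 at the transition state: the 2-fluorophenyl member, -0.17 e, and the 4-bromophenyl member, -0.17 e, about the same; the difluoromethyl member, -0.14 e, and the oxazol-2-yl member, -0.14 e, about the same. Does that charge go along with the barrier as well?

Among the four members, in every pair that differs in both, the lower barrier in electronic energy above the separated molecules at ωB97M-V/def2-TZVP//B3LYP-D3(BJ)/def2-SVP in the gas phase goes with the less negative charge on C5 at the transition state; in one further pair the barrier differs though that charge does not.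

The remaining quantity is the reaction energy. Closing the triazole ring gives a reaction energy for the 4-bromophenyl member of -73.1 kcal/mol in electronic energy between the separate, relaxed molecules of the two sides at ωB97M-V/def2-TZVP//B3LYP-D3(BJ)/def2-SVP in the gas phase. Next stands a reaction energy for the 2-fluorophenyl member of -75.0 kcal/mol in electronic energy between the separate, relaxed molecules of the two sides at ωB97M-V/def2-TZVP//B3LYP-D3(BJ)/def2-SVP in the gas phase. Then comes a reaction energy for the oxazol-2-yl member of -76.0 kcal/mol in electronic energy between the separate, relaxed molecules of the two sides at ωB97M-V/def2-TZVP//B3LYP-D3(BJ)/def2-SVP in the gas phase. For the remaining partner, the calculation gives a reaction energy for the difluoromethyl member of -76.7 kcal/mol in electronic energy between the separate, relaxed molecules of the two sides at ωB97M-V/def2-TZVP//B3LYP-D3(BJ)/def2-SVP in the gas phase. Does the reaction energy go along with the barrier here?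

Among the four members, in every pair that differs in both, the lower barrier in electronic energy above the separated molecules at ωB97M-V/def2-TZVP//B3LYP-D3(BJ)/def2-SVP in the gas phase goes with the lower reaction energy between the separate, relaxed molecules of the two sides; in two further pairs the barrier differs though the reaction energy does not.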